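Start with the drawing and nothing else: `CCO[C:5]1=[CH:8][CH2:2][S:4][CH:7]=[CH:1]1>>CCO/[C:5]([CH:8]=[CH2:2])=[CH:1]/[CH:7]=[S:4]`. On the left stands a six-membered ring with one sulfur atom in it. An ethoxy group sits on C5, which is doubly bonded to C8 and singly bonded to C1. C2 is the methylene carbon of the ring, bonded to C8 on one side and to S4 on the other. S4 also holds C7, and C7 is doubly bonded to C1. On the right the ring is open: S4-C2 breaks, and S4 is bonded to C7 alone. The ethoxy group stays on C5, and C2 is then a methylene end on C8. Read from the drawing, S4-C7 rises to a double bond, C2-C8 rises to a double bond and C5-C1 rises to a double bond. C8-C5 drops to a single bond, and C1-C7 drops to a single bond.

The step drawn here, read from left to right, is a six-electron ring opening of a 2H-thiopyran, in which the bond from sulfur to the saturated ring carbon breaks, to an open-chain thiocarbonyl compound with a cis middle double bond.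

Heights and positions on the path have to come from the calculation. For those, energies are given in electronic energy at B3LYP-D3(BJ)/def2-SVP in the gas phase and a barrier is counted from the minimum at the reactant end of the path, unless something else is named. For the bonds, bond orders are Wiberg bond orders in the IAO basis.

Take S4-C2, the one bond drawn as breaking: at what point of the stretch does it reach the midpoint of its change? S4-C2 reaches half of its change at 45% of the stretch of the path in which the bonds change. Is the transition state at that same place, or elsewhere? The transition state comes at 65% of that stretch. What do S4-C2 and the energy look like at that saddle point? In the calculation, 65% of the way along the stretch of the path in which the bonds change, the electronic energy at B3LYP-D3(BJ)/def2-SVP in the gas phase lies 19.7 kcal/mol above the minimum at the reactant end of the path; S4-C2 measures 2.61 Å (bond order 0.30). How far has S4-C2 really come there, by its bond order? Early or late is judged here by the bond order: the breaking bond has come 75% of its way at the transition state (early under 40%, late over 60%), which makes it late; the place on the way, in per cent of the stretch, is a second measure. The path has a single stage.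

And how high is the barrier, at the level of the geometry and at a second level? The climb to the transition state comes out as a 19.7 kcal/mol barrier at B3LYP-D3(BJ)/def2-SVP in the gas phase, in electronic energy, above the minimum at the reactant end of the path. Right beside it stands a 27.8 kcal/mol barrier at ωB97M-V/def2-TZVP//B3LYP-D3(BJ)/def2-SVP in the gas phase, in electronic energy, above the minimum at the reactant end of the path.

What is left of S4-C2 further along the stretch? On the computed path, 98% of the way along the stretch of the path in which the bonds change, the electronic energy at B3LYP-D3(BJ)/def2-SVP in the gas phase lies 19.0 kcal/mol above the minimum at the reactant end of the path; S4-C2 measures 2.92 Å (bond order 0.12). Over the whole step the calculation gives an 18.1 kcal/mol reaction energy at B3LYP-D3(BJ)/def2-SVP in the gas phase, in electronic energy, between the minima at the two ends of the path.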